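`C/[N+:5]([O-:1])=[CH:7]/c1ccccc1F.C[C:8]#[C:3]CO`

Start with what sits on the reacting atoms as drawn. In the nitrone, N5 carries a methyl group and the negatively charged O1, and its double bond runs to C7, which holds one hydrogen and an ortho-fluorophenyl ring. In the alkyne, the triple bond joins C8, which carries a methyl group, to C3, which carries a hydroxymethyl group. The reaction as drawn is `C/[N+:5]([O-:1])=[CH:7]/c1ccccc1F.C[C:8]#[C:3]CO>>C[N:5]1[O:1][C:8](C)=[C:3](CO)[C@H:7]1c1ccccc1F`. As drawn, from left to right, this step is a 1,3-dipolar cycloaddition of a nitrone to an alkyne.

Reading the two sides against each other, two bonds form: C7-C3 and O1-C8. C7-N5 drops to a single bond, and the product draws C3-C8 as a double bond, with the methyl group on C8 and the hydroxymethyl group on C3. The product is a ring of five atoms, and the fluorinated ring stays on C7, next to N5.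

The saddle point and the minima on both sides were optimised at B3LYP-D3(BJ)/def2-SVP, and every other level here is a single point on those same geometries. At the saddle point, the reacting atoms form a ring of five. As someone who makes these rings, I have plain questions. How high is the barrier at each level? How much energy does the step release at each level? And by how much does each single point shift the barrier?

The level is B3LYP-D3(BJ)/def2-SVP in the gas phase, the energies are given in electronic energy and a barrier is counted from the separated molecules, unless something else is named. On the optimised structures themselves, the step has a 10.0 kcal/mol barrier at B3LYP-D3(BJ)/def2-SVP in the gas phase, in electronic energy, above the separated molecules. A single point on those structures brings a 17.0 kcal/mol barrier at M06-2X/def2-TZVP//B3LYP-D3(BJ)/def2-SVP in the gas phase, in electronic energy, above the separated molecules. The next single point brings a 15.6 kcal/mol barrier at ωB97X-D/6-311+G(d,p)//B3LYP-D3(BJ)/def2-SVP in the gas phase, in electronic energy, above the separated molecules.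

Now the energy of the whole step, from the two partners to the finished ring. The optimised structures give a reaction energy of -46.5 kcal/mol at B3LYP-D3(BJ)/def2-SVP in the gas phase, in electronic energy, between the separate, relaxed molecules of the two sides. The first single point comes with a reaction energy of -44.2 kcal/mol at M06-2X/def2-TZVP//B3LYP-D3(BJ)/def2-SVP in the gas phase, in electronic energy, between the separate, relaxed molecules of the two sides. The second comes with a reaction energy of -46.2 kcal/mol at ωB97X-D/6-311+G(d,p)//B3LYP-D3(BJ)/def2-SVP in the gas phase, in electronic energy, between the separate, relaxed molecules of the two sides.

That leaves the shifts in the barrier. Taking the levels in the same order, set against B3LYP-D3(BJ)/def2-SVP, M06-2X/def2-TZVP//B3LYP-D3(BJ)/def2-SVP raises the barrier, counted from the separated molecules, by 7.0 kcal/mol; both barriers are in electronic energy in the gas phase. For the remaining level, set against B3LYP-D3(BJ)/def2-SVP, ωB97X-D/6-311+G(d,p)//B3LYP-D3(BJ)/def2-SVP raises the barrier, counted from the separated molecules, by 5.6 kcal/mol; both barriers are in electronic energy in the gas phase.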